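`C[C:3]1=[CH:7][CH2:10][S:8](=O)(=O)[CH2:9][CH:5]=[C:2]1c1ccc(F)cc1`

I read the groups off the ring. S8 carries two oxygens and sits between two methylene carbons, C9 and C10. Next to C10 stands C7, a ring carbon with one hydrogen, double-bonded to C3. Next to C9 stands C5, also with one hydrogen, double-bonded to C2. C3 bears a methyl group. C2 bears a fluorophenyl group, with the fluorine para on that ring. C2 and C3 are joined by a single bond, and the ring counts seven atoms. The step in front of me is `C[C:3]1=[CH:7][CH2:10][S:8](=O)(=O)[CH2:9][CH:5]=[C:2]1c1ccc(F)cc1>>C/[C:3]([CH:7]=[CH2:10])=[C:2](\c1ccc(F)cc1)[CH:5]=[CH2:9].O=[S:8]=O`.

Now I track the bonds. C10-S8 and C9-S8 break. C7-C3 and C2-C5 each drop to a single bond. C3-C2 rises to a double bond. C10-C7 and C5-C9 each rise to a double bond. S8 leaves with its two oxygens.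

The step drawn here, read from left to right, is a cheletropic loss of sulfur dioxide from a 2,7-dihydrothiepine 1,1-dioxide to a hexa-1,3,5-triene whose middle double bond is cis along the chain.

In the triene that forms, the chain runs cis through the middle double bond, so the two other groups on that bond, one of them a methyl group, stand cis to each other; whether the bond is labelled E or Z depends only on the priority ranks of its groups.

What should the barrier look like from the structures alone? The forecaster reasoned that the seven-membered ring should lose its sulfur dioxide readily. It reasoned that the longer chain could reach the twisted geometry the loss requires. It expected the fully conjugated triene to help as well. It expected the strong sulfur-oxygen double bonds of the leaving molecule to add to that drive. The forecaster judged the methyl and fluorophenyl groups to matter only slightly, since neither was attached to a breaking bond. Then the whole step. The forecaster reasoned that two carbon-sulfur sigma bonds would be traded for one extra carbon-carbon pi bond plus the gained conjugation. It expected that trade to fall on the uphill side.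

Now I commit to numbers. Unless something else is named, an energy here is an electronic energy at ωB97M-V/def2-TZVP on geometries from B3LYP-D3(BJ)/def2-SVP in the gas phase, and a barrier is counted from the reactant at its lowest located minimum. For this step the calculation finds a barrier in electronic energy above the reactant at its lowest located minimum at ωB97M-V/def2-TZVP//B3LYP-D3(BJ)/def2-SVP in the gas phase that comes to 40.0 kcal/mol. The blind forecast of 26.0 kcal/mol for the barrier in electronic energy above the reactant at its lowest located minimum at ωB97M-V/def2-TZVP//B3LYP-D3(BJ)/def2-SVP in the gas phase was 14.0 kcal/mol too low.

Next I keep the same structures and swap the method. With the saddle point and the minima on both sides kept as optimised at B3LYP-D3(BJ)/def2-SVP, the barrier in electronic energy above the reactant at its lowest located minimum in the gas phase comes to 22.9 kcal/mol at B3LYP-D3(BJ)/def2-SVP, 27.8 kcal/mol at B3LYP-D3(BJ)/def2-TZVP, 33.8 kcal/mol at ωB97X-D/def2-SVP and 40.0 kcal/mol at ωB97M-V/def2-TZVP. I take two of those changes on their own. Set against B3LYP-D3(BJ)/def2-SVP, B3LYP-D3(BJ)/def2-TZVP//B3LYP-D3(BJ)/def2-SVP raises the barrier, counted from the reactant at its lowest located minimum, by 4.9 kcal/mol, both in electronic energy in the gas phase. The second comparison keeps the basis set and changes the functional. Set against B3LYP-D3(BJ)/def2-SVP, ωB97X-D/def2-SVP//B3LYP-D3(BJ)/def2-SVP raises the barrier, counted from the reactant at its lowest located minimum, by 10.9 kcal/mol, both in electronic energy in the gas phase.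

The medium comes last. I begin with one solvent under two continuum models. Going from the gas phase to a conductor-like polarizable continuum model of acetonitrile at B3LYP-D3(BJ)/def2-SVP, in electronic energy, raises the barrier, counted from the reactant at its lowest located minimum, by 1.2 kcal/mol. Its second model comes next. Going from the gas phase to the SMD (solvation model based on density) continuum model of acetonitrile at B3LYP-D3(BJ)/def2-SVP, in electronic energy, raises the barrier, counted from the reactant at its lowest located minimum, by 1.1 kcal/mol. Then I change the solvent and repeat both models. Going from the gas phase to a conductor-like polarizable continuum model of toluene at B3LYP-D3(BJ)/def2-SVP, in electronic energy, moves the barrier, counted from the reactant at its lowest located minimum, by 0.8 kcal/mol, which counts as about the same. The second model again. Going from the gas phase to the SMD (solvation model based on density) continuum model of toluene at B3LYP-D3(BJ)/def2-SVP, in electronic energy, moves the barrier, counted from the reactant at its lowest located minimum, by 0.4 kcal/mol, which counts as about the same.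

Now I follow the step to its end. The path closes with a 16.3 kcal/mol reaction energy in electronic energy between the minima at the two ends of the path at B3LYP-D3(BJ)/def2-SVP in the gas phase. The step also carries a 25.9 kcal/mol reaction energy in electronic energy between the minima at the two ends of the path at ωB97M-V/def2-TZVP//B3LYP-D3(BJ)/def2-SVP in the gas phase. The products show a 24.1 kcal/mol reaction energy in electronic energy between the separate, relaxed molecules of the two sides at ωB97M-V/def2-TZVP//B3LYP-D3(BJ)/def2-SVP in the gas phase. The blind forecast of 8.0 kcal/mol for the reaction energy in electronic energy between the separate, relaxed molecules of the two sides at ωB97M-V/def2-TZVP//B3LYP-D3(BJ)/def2-SVP in the gas phase was 16.1 kcal/mol too low.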